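`[CH:1]#[N+:4][S-:6].CC[C:3](C=O)=[CH2:5]`

What does putting a methyl group on C1 in place of hydrogen do to this ring closure, and how high is the barrier in each case?

Let us begin with the drawing of the hydrogen member, `[CH:1]#[N+:4][S-:6].CC[C:3](C=O)=[CH2:5]>>CC[C@@:3]1(C=O)[CH:1]=[N:4][S:6][CH2:5]1`. C1 carries hydrogen there and is bonded to N4, and N4 is bonded to S6, with a positive formal charge on N4 and a negative one on S6. The partner, `[CH2:5]=[C:3](C=O)CC`, has a methylene carbon, C5, double-bonded to C3, and C3 bears an ethyl group and a formyl group. Two bonds form, C1-C3 and S6-C5. C1-N4 drops to a double bond, and C3-C5 drops to a single bond. The product `CC[C@@]1(C=O)C=NSC1` holds a five-membered ring.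

The methyl member starts from `C[C:1]#[N+:4][S-:6]` and differs in one place only, the group on C1. That group therefore sits directly on an atom that takes on a new bond, and across that new bond stands the carbon with the ethyl and formyl groups.

The forecaster reasoned that a methyl group on C1 would stand across from those two groups and press along the forming C1-C3 bond. It thought the hydrogen member would also bend more easily into the geometry of the transition state. The forecaster concluded that the hydrogen member would have the lower barrier, and it guessed a definite gap between the two.

What follows is electronic energy at ωB97M-V/def2-TZVP on geometries from B3LYP-D3(BJ)/def2-SVP in the gas phase wherever nothing else is named, with each barrier counted from the separated molecules. The blind forecast that the hydrogen member would have the lower barrier does not hold: the barrier in electronic energy above the separated molecules at ωB97M-V/def2-TZVP//B3LYP-D3(BJ)/def2-SVP in the gas phase for the methyl member, 4.2 kcal/mol, is lower than that for the hydrogen member, 5.9 kcal/mol. On the size of the gap, the blind forecast of 2.0 kcal/mol for the gap by which the hydrogen member would lie below the other, both barriers taken in electronic energy above the separated molecules at ωB97M-V/def2-TZVP//B3LYP-D3(BJ)/def2-SVP in the gas phase, came out 3.7 kcal/mol too large. Going from hydrogen to methyl on C1, the barrier in electronic energy above the separated molecules at ωB97M-V/def2-TZVP//B3LYP-D3(BJ)/def2-SVP in the gas phase of the methyl member lies 1.7 kcal/mol below that of the hydrogen member.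

Now to the two transition states, one forming bond at a time. The changed group sits on C1. The bond to ask about next is C1-C3. C1-C3 at the transition state of the hydrogen member, 2.29 Å, is shorter than that bond at the transition state of the methyl member, 2.34 Å. The other forming bond is S6-C5, and S6 lies two bonds away from C1, through N4. S6-C5 at the transition state of the methyl member, 2.47 Å, is shorter than that bond at the transition state of the hydrogen member, 2.64 Å.

By bond order is meant the Wiberg bond order in the IAO basis, at B3LYP-D3(BJ)/def2-SVP. With that measure in hand, how far have the forming bonds come? The mean share of their change in bond order that the two forming bonds have made at the transition state of the hydrogen member, 29%, and that at the transition state of the methyl member, 32%, are about the same, and the transition state is early in both members. How evenly do they move? The synchronicity at the transition state of the methyl member, 0.79, is smaller than that at the transition state of the hydrogen member, 0.87.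

Where does the step end? The reaction energy in electronic energy between the separate, relaxed molecules of the two sides at ωB97M-V/def2-TZVP//B3LYP-D3(BJ)/def2-SVP in the gas phase for the hydrogen member, -47.9 kcal/mol, is lower than that for the methyl member, -45.1 kcal/mol. For comparison, the barrier in electronic energy above the separated molecules at B3LYP-D3(BJ)/def2-SVP in the gas phase for the methyl member, -0.1 kcal/mol, is lower than that for the hydrogen member, 2.0 kcal/mol.

Now, does the S6-C5 distance at the transition state go along with the barrier in this pair?

In this pair the lower barrier in electronic energy above the separated molecules at ωB97M-V/def2-TZVP//B3LYP-D3(BJ)/def2-SVP in the gas phase goes with the shorter S6-C5 distance at the transition state.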